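The forecaster thought at once of an allyl group walking from oxygen to carbon through a closed loop of six atoms. Let us draw the two structures on the board: `CCC[C:9]([O:5][CH2:1][CH:8]=[CH2:6])=[CH2:7]` goes to `CCC[C:9](=[O:5])[CH2:7][CH2:6][CH:8]=[CH2:1]`. On the board we can read the bookkeeping straight off. O5-C1 breaks. C7-C6 forms. C9-O5 rises to a double bond, and so the enol ether ends as a ketone. C1-C8 rises to a double bond, C7-C9 drops to a single bond, and C8-C6 drops to a single bond. The propyl chain hangs on C9 and takes no part in the loop. The reacting atoms form a ring of six atoms, and the shape we are asked about is the boat.

Now the reasoning from the structures alone. The forecaster reasoned that the propyl group would change the barrier only slightly. It reasoned that the boat would cost extra energy through eclipsing and through the two double bonds lying over one another, and that the barrier should therefore come out above that of a chair. For the geometry, the forecaster pictured a dissociative saddle point, with the carbon-oxygen bond expected to be stretched beyond its normal length and the new carbon-carbon bond expected to be still long. The forecaster thought the boat would keep the two carbon termini somewhat further apart than a chair would. The forecaster judged that the carbonyl and the new carbon-carbon bond would be only partly developed and that bond progress would be roughly even, so the transition state should be central.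

We turn to the optimised geometry, starting with the bond that has to close. The calculation places C7-C6 at 2.41 Å at the transition state, on its way to C7-C6 at 1.53 Å at the product end of the path. The blind forecast of 2.30 Å for C7-C6 at the transition state is 0.11 Å shorter than the calculated value and counts as a hit. For the bond that has to open, we start from O5-C1 at 1.42 Å at the reactant end of the path and arrive at O5-C1 at 1.94 Å at the transition state. On this second distance, the forecast of 1.95 Å for O5-C1 is 0.01 Å longer than the calculated value and counts as a hit.

How far have the two bonds come? A word on the measure we use: the bond orders are of Wiberg's kind, in the IAO basis and the charges are IAO charges, at B3LYP-D3(BJ)/def2-SVP. By that measure O5-C1 has made 56% of its change in bond order at the transition state, while C7-C6 has made 30% of its change in bond order. Bond progress is thus less even than the forecaster expected, with the breaking bond ahead of the forming one. We also note that on average the two forming and breaking bonds stand at 43% of their change in bond order, and the computed structure carries a synchronicity of 0.70 at the transition state. As to where the saddle point lies on the path, the blind forecast that the transition state would be central holds: the saddle point is central.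

That leaves the energies, and we fix the convention once: what follows is electronic energy at ωB97X-D/def2-SVP on geometries from B3LYP-D3(BJ)/def2-SVP in the gas phase wherever nothing else is named, with each barrier counted from the minimum at the reactant end of the path. Between the two ends the computation returns a -22.1 kcal/mol reaction energy in electronic energy between the minima at the two ends of the path at ωB97X-D/def2-SVP//B3LYP-D3(BJ)/def2-SVP in the gas phase. How high is the climb through the boat? We find a barrier in electronic energy above the minimum at the reactant end of the path at ωB97X-D/def2-SVP//B3LYP-D3(BJ)/def2-SVP in the gas phase that comes to 36.6 kcal/mol. The blind forecast of 32.0 kcal/mol for the barrier in electronic energy above the minimum at the reactant end of the path at ωB97X-D/def2-SVP//B3LYP-D3(BJ)/def2-SVP in the gas phase lies 4.6 kcal/mol under the calculated value.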